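`O=Cc1ccc[n:1][c:4]1[N:2]=[N+:7]=[N-:5]>>O=Cc1ccc[n:1]2[n:5][n:7][n:2][c:4]12`

`C[Si](C)(C)Cc1ccc[n:1][c:4]1[N:2]=[N+:7]=[N-:5]>>C[Si](C)(C)Cc1ccc[n:1]2[c:4]1[n:2][n:7][n:5]2`

One class holds both reactions shown: taken from left to right as drawn, either one is an azide-tetrazole ring closure.

Common to the formyl member and the (trimethylsilyl)methyl member is the reacting core: a six-membered ring containing one nitrogen, N1, whose neighbour C4 bears an azide chain attached through N2 and running on through N7 to N5. This molecule stands on the left-hand side of each reaction, with a positive formal charge on N7 and a negative one on N5. On the right-hand side of each reaction stands a single isomer of it, and these formal charges are absent there. The bond that the right-hand side has and the left-hand side lacks is the same in both reactions: N1-N5 forms, between the ring nitrogen and the end of the chain. No link between two atoms is gone. A five-membered ring of four nitrogen atoms and one carbon atom now shares an edge with the six-membered ring. The one group that is changed sits on the other ring neighbour of C4. In the formyl member it is the formyl group, and in the (trimethylsilyl)methyl member it is the (trimethylsilyl)methyl group, joined to the ring through its methylene carbon. Both sides of each reaction show it in this place, next to C4, outside the five-membered ring.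

The four reaction energies are electronic energies, computed for the gas phase; which member has the lower, that is the more negative, reaction energy is said only for differences above 1.0 kcal/mol; both reaction energies are defined alike: the difference between the reactant and the product, each at its lowest located minimum, with the left-hand side subtracted; the same structures, those optimised at B3LYP-D3(BJ)/def2-SVP, are used at both levels.

Taken at B3LYP-D3(BJ)/def2-SVP, the reaction energy is 2.1 kcal/mol in the formyl member's case and -0.9 kcal/mol in the (trimethylsilyl)methyl member's; the two differ by 3.0 kcal/mol, with the (trimethylsilyl)methyl member the lower.

The reaction energies at B3LYP-D3(BJ)/def2-TZVP are 2.1 kcal/mol (the formyl member) and -0.8 kcal/mol (the (trimethylsilyl)methyl member); the difference comes to 2.9 kcal/mol, and the lower value belongs to the (trimethylsilyl)methyl member.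

Subtracting the formyl member's reaction energy from the (trimethylsilyl)methyl member's gives the energy of a formal exchange: the (trimethylsilyl)methyl member's reaction forwards, the formyl member's backwards.

On going from B3LYP-D3(BJ)/def2-SVP to B3LYP-D3(BJ)/def2-TZVP the reaction energy of the formyl member shifts by 0.0 kcal/mol, the one of the (trimethylsilyl)methyl member by +0.1 kcal/mol; with its sign, the difference is -3.0 kcal/mol before and -2.9 kcal/mol after the change, 0.1 kcal/mol apart.

For 447 counted pairs from 391 reactions of the class, one reaction energy shifts by 0.1 kcal/mol and a pair's difference by 0.1 kcal/mol (median sizes); in eight pairs out of ten the difference changes by 0.3 kcal/mol at most; of 162 pairs with a lower member at B3LYP-D3(BJ)/def2-SVP, that member is still the lower at B3LYP-D3(BJ)/def2-TZVP in 153, the other one in none, and the call is too close in 9; this pair is one of the pairs counted for the class.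

If a further pair from the class is to be judged, no correction is applied: the difference at B3LYP-D3(BJ)/def2-SVP is taken over at B3LYP-D3(BJ)/def2-TZVP, and eight times out of ten that misses by 0.3 kcal/mol or less; in 153 of the 162 ranked pairs the lower member stays the same; in this class one reaction energy alone shifts no more than a difference changes: 0.1 kcal/mol against 0.1 kcal/mol in the median; agreement between the two settings is counted; the accuracy of either level is a separate matter.

This pair: a change of 0.1 kcal/mol in the difference, within the 0.3 kcal/mol that covers eight pairs in ten; the (trimethylsilyl)methyl member stays the lower member, at B3LYP-D3(BJ)/def2-SVP and at B3LYP-D3(BJ)/def2-TZVP.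

How often such an estimate holds was counted on some computed cases of the class; for further cases it may hold less often.

On the same geometries the more reliable ωB97M-V/def2-TZVP gives reaction energies of -3.6 kcal/mol for the formyl member and -6.6 kcal/mol for the (trimethylsilyl)methyl member. In electronic energy the step for the formyl member is therefore downhill, not uphill.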